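`COc1ccc([C:8]#[N+:7][CH2-:5])cc1.FC(F)(F)[C:9]#[CH:1]`

Read from the structures as drawn, the groups at the reacting atoms are these: the ylide partner carries a para-methoxyphenyl ring on C8 and two hydrogens on its methylene end, C5, with N7 standing between those two carbons and bearing no substituent, while the alkyne partner carries a trifluoromethyl group on C9 and a hydrogen on C1. The step as drawn is `COc1ccc([C:8]#[N+:7][CH2-:5])cc1.FC(F)(F)[C:9]#[CH:1]>>COc1ccc([C:8]2=[N:7][CH2:5][C:9](C(F)(F)F)=[CH:1]2)cc1`.

As drawn, from left to right, this step is a 1,3-dipolar cycloaddition of a nitrile ylide to an alkyne.

In the ylide, a chain of three atoms runs from C8 through N7 to C5. A triple bond joins C8 to N7, and a single bond joins N7 to C5. N7 carries a formal positive charge and C5 a formal negative charge. The methoxy group stands on the aryl ring, para to the ring carbon bonded to C8, and is itself attached to none of the reacting atoms. In the alkyne, C1 and C9 are the two carbons of the triple bond. C1 is the terminal carbon, and C9 is bonded to the carbon of the trifluoromethyl group.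

Two bonds form, and the drawing fixes which ends meet. C8-C1 forms between the aryl-bearing carbon and the hydrogen-bearing alkyne carbon. C5-C9 forms between the methylene carbon and the carbon that bears the trifluoromethyl group. C1-C9 drops to a double bond. The drawing shows no bond that breaks. In the product, a double bond joins C8 to N7. The drawing gives the two ends of the step alone and holds nothing on the points between them.

The product contains a five-membered ring of one nitrogen and four carbons. Around that ring, the aryl group stands on C8, N7 again bears no substituent, C5 keeps its two hydrogens, C9 holds the trifluoromethyl group, and C1 keeps its hydrogen. The formal charges of the ylide are absent from the product as drawn.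

At B3LYP-D3(BJ)/def2-SVP in the gas phase: electronic energies, counted from the complex of the two partners; a bond's progress is the share made of its change in Wiberg bond order between the path's two ends. 4.0 kcal/mol up to the saddle point, -94.8 kcal/mol from end to end of the path. At the saddle point C8-C1 measures 2.51 Å (bond order 0.19) and C5-C9 measures 2.56 Å (bond order 0.16). 15%: so far, on the mean, the two forming bonds have come at the saddle point; over 46 steps of the class, computed alike, the median is 16%, and the middle eight tenths run from 14% to 20%: this step lies at the lower edge of that span, within a point of its end. Halved at the median of their reaction energies, -91.5 kcal/mol, these steps show a median of 16% at the saddle points of the more downhill half and of 17% in the other half: within a point of each other: in this class the two halves do not part; this step is of the more downhill half. Taken class by class, 87 classes computed alike: the classes' saddle points lie at a median of 27% in the third with the most downhill median reaction energies (-107.9 kcal/mol to -31.5 kcal/mol), 39% in the middle third, 51% in the third at the uphill end (-9.5 kcal/mol to +39.7 kcal/mol); this step's class, at -91.5 kcal/mol, belongs to the first third; for related steps textbooks know this direction, the more downhill the earlier the saddle point, as the Hammond postulate. Eight of ten or more of the steps of this step's class keep within 4 points of its median; allow for as much on a next step of the class.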